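In the reaction `CO[C@H]1[C@@H](C#N)[C@:4]2(C)[N:9]=[N:5][C@H:1]1[N:7]=[N:2]2>>CO[C@H]1[C@@H](C#N)[C:4](C)=[N:9][N:5]=[CH:1]1.[N:7]#[N:2]`, the reactant carries a methyl group on C4 and a hydrogen on C1, and these two carbons are the bridgeheads of the bicycle. The ring carbon next to C4 bears a cyano group, and the ring carbon next to C1 bears a methoxy group. Two nitrogen bridges span C1 and C4: N5 and N9 form one, with N5 on C1 and N9 on C4, and N7 and N2 form the other, with N7 on C1 and N2 on C4. As drawn, from left to right, this step is a retro-Diels-Alder loss of dinitrogen from the bicyclic adduct of an azine and an alkene. Two bonds break, C4-N2 and N7-C1, and N2 and N7 leave as dinitrogen. In the ring that remains, C4-N9 rises to a double bond, C1-N5 rises to a double bond, and N5-N9 drops to a single bond, while in the departing dinitrogen N2-N7 rises to a triple bond. How high is the saddle point between these structures? What number stands for that height once zero-point energy, enthalpy and free energy replace the bare electronic energy, and what do the treatment of low modes and the standard state do to it? Unless something else is named, an energy here is an electronic energy at ωB97M-V/def2-TZVP on geometries from B3LYP-D3(BJ)/def2-SVP in the gas phase, and a barrier is counted from the reactant at its lowest located minimum. The calculation gives this step an 11.4 kcal/mol barrier at ωB97M-V/def2-TZVP//B3LYP-D3(BJ)/def2-SVP in the gas phase, in electronic energy, above the reactant at its lowest located minimum. With zero-point energy included, the same saddle point stands at a 9.5 kcal/mol barrier at ωB97M-V/def2-TZVP//B3LYP-D3(BJ)/def2-SVP in the gas phase, in electronic energy with zero-point energy, above the reactant at its lowest located minimum. Enthalpy places it at a 9.8 kcal/mol barrier at ωB97M-V/def2-TZVP//B3LYP-D3(BJ)/def2-SVP in the gas phase, in enthalpy, above the reactant at its lowest located minimum. The harmonic free energy brings a 9.2 kcal/mol barrier at ωB97M-V/def2-TZVP//B3LYP-D3(BJ)/def2-SVP in the gas phase, in free energy (harmonic, 1 atm), above the reactant at its lowest located minimum. Low modes after Grimme give a 9.2 kcal/mol barrier at ωB97M-V/def2-TZVP//B3LYP-D3(BJ)/def2-SVP in the gas phase, in free energy (low modes after Grimme, 1 atm), above the reactant at its lowest located minimum. The standard state of a free energy names the reference concentration of a dissolved species, or the reference pressure of a gas, to which that free energy belongs. On the molar standard state, the harmonic treatment gives a 9.2 kcal/mol barrier at ωB97M-V/def2-TZVP//B3LYP-D3(BJ)/def2-SVP in the gas phase, in free energy (harmonic, 1 M), above the reactant at its lowest located minimum. The treatment after Grimme on that standard state gives a 9.2 kcal/mol barrier at ωB97M-V/def2-TZVP//B3LYP-D3(BJ)/def2-SVP in the gas phase, in free energy (low modes after Grimme, 1 M), above the reactant at its lowest located minimum. The step has a reaction energy of -36.3 kcal/mol at B3LYP-D3(BJ)/def2-SVP in the gas phase, in electronic energy, between the minima at the two ends of the path. The path ends with a reaction energy of -38.0 kcal/mol at ωB97M-V/def2-TZVP//B3LYP-D3(BJ)/def2-SVP in the gas phase, in electronic energy, between the minima at the two ends of the path.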